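`C[C@H:8](c1cccc(C(F)(F)F)c1)[OH:3].C[N:9]=[CH2:6]`

Carbon C8 of the alcohol carries a methyl group, a ring bearing the trifluoromethyl group, the hydroxyl oxygen O3 and the hydrogen H8, and the hydroxyl hydrogen H3 sits on O3. The partner is a small imine with a methyl group on N9 and a methylene end at C6. The reaction as drawn is `C[C@H:8](c1cccc(C(F)(F)F)c1)[OH:3].C[N:9]=[CH2:6]>>C[C:8](c1cccc(C(F)(F)F)c1)=[O:3].C[NH:9][CH3:6]`. The step drawn here, read from left to right, is an uncatalysed transfer of two hydrogens from an alcohol to an imine. The new bonds H8-C6 and H3-N9 form, H8-C8 and O3-H3 break, C8-O3 rises to a double bond and C6-N9 drops to a single bond.

The forecaster reasoned that reducing a carbon-nitrogen double bond should release more energy than reducing a carbon-oxygen double bond, because the carbonyl pi bond would be the stronger and more polarised one. Conjugation of the ketone with the ring should stabilise it further, and the methyl group on C8 should add a little more. The trifluoromethyl group was thought to disfavour the ketone only marginally. The forecaster concluded that the step should run downhill. The forecaster judged that a cyclic double transfer with no Lewis acid activation would be demanding. Two bonds to hydrogen should stretch in the same event, and the hydride should have to cross a fairly long distance between two carbons. The trifluoromethyl group was thought to weaken the hydride-donating ability of C8 slightly.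

Energies can now enter: what follows is electronic energy at ωB97M-V/def2-TZVP on geometries from B3LYP-D3(BJ)/def2-SVP in the gas phase, with each barrier counted from the separated molecules, wherever nothing else is named. The calculation assigns the saddle point a 27.0 kcal/mol barrier in electronic energy above the separated molecules at ωB97M-V/def2-TZVP//B3LYP-D3(BJ)/def2-SVP in the gas phase. The blind forecast of 33.0 kcal/mol for the barrier in electronic energy above the separated molecules at ωB97M-V/def2-TZVP//B3LYP-D3(BJ)/def2-SVP in the gas phase lies 6.0 kcal/mol over the calculated value.

The same geometries can be rescored with other levels. On the geometries optimised at B3LYP-D3(BJ)/def2-SVP, the saddle point's and those of the minima on both sides, the barrier in electronic energy above the separated molecules in the gas phase comes to 15.9 kcal/mol at B3LYP-D3(BJ)/def2-SVP, 23.9 kcal/mol at B3LYP/6-31G(d), 26.5 kcal/mol at M06-2X/6-311+G(d,p) and 27.0 kcal/mol at ωB97M-V/def2-TZVP. Two comparisons start from the level that supplied the geometries. Going from B3LYP-D3(BJ)/def2-SVP to B3LYP/6-31G(d)//B3LYP-D3(BJ)/def2-SVP, in electronic energy in the gas phase, raises the barrier, counted from the separated molecules, by 8.0 kcal/mol, and going from B3LYP-D3(BJ)/def2-SVP to M06-2X/6-311+G(d,p)//B3LYP-D3(BJ)/def2-SVP, in electronic energy in the gas phase, raises the barrier, counted from the separated molecules, by 10.6 kcal/mol.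

Two continuum treatments of each of two media come last. Going from the gas phase to a conductor-like polarizable continuum model of acetonitrile at B3LYP-D3(BJ)/def2-SVP, in electronic energy, raises the barrier, counted from the separated molecules, by 1.4 kcal/mol, and going from the gas phase to the SMD (solvation model based on density) continuum model of acetonitrile at B3LYP-D3(BJ)/def2-SVP, in electronic energy, moves the barrier, counted from the separated molecules, by 0.6 kcal/mol: the two values count as about the same. Going from the gas phase to a conductor-like polarizable continuum model of toluene at B3LYP-D3(BJ)/def2-SVP, in electronic energy, moves the barrier, counted from the separated molecules, by 0.9 kcal/mol: the two values count as about the same, and going from the gas phase to the SMD (solvation model based on density) continuum model of toluene at B3LYP-D3(BJ)/def2-SVP, in electronic energy, moves the barrier, counted from the separated molecules, by 0.1 kcal/mol: the two values count as about the same.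

The path leads on to the ketone and the amine. The step has a -6.7 kcal/mol reaction energy in electronic energy between the minima at the two ends of the path at ωB97M-V/def2-TZVP//B3LYP-D3(BJ)/def2-SVP in the gas phase. The geometry level gives a -7.2 kcal/mol reaction energy in electronic energy between the minima at the two ends of the path at B3LYP-D3(BJ)/def2-SVP in the gas phase. The calculation adds a -11.8 kcal/mol reaction energy in electronic energy between the separate, relaxed molecules of the two sides at ωB97M-V/def2-TZVP//B3LYP-D3(BJ)/def2-SVP in the gas phase. The blind forecast of -10.0 kcal/mol for the reaction energy in electronic energy between the separate, relaxed molecules of the two sides at ωB97M-V/def2-TZVP//B3LYP-D3(BJ)/def2-SVP in the gas phase lies 1.8 kcal/mol over the calculated value and counts as a hit.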